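Which bonds have to be made and broken in `CC(C)[C:2]1=[C:11](C)[CH2:6][CH:9]=[CH:1][CH2:3]1>>CC(C)[c:2]1[c:11](C)[cH:6][cH:9][cH:1][cH:3]1.[H][H]`, and how high is the barrier?

The step drawn here, read from left to right, is a loss of dihydrogen from a cyclohexa-1,4-diene to an arene.

The bond to make is H3-H6, and the bonds to break are H3-C3 and C6-H6. Both hydrogens belong to the same ring, one on C3 and one on C6, and they end up bonded to each other as one separate molecule. One neutral molecule stands on the left, and two neutral molecules stand on the right.

Now walk round the ring of the reactant. It has six carbons, in the sequence C2, C11, C6, C9, C1, C3 and back to C2. C3 and C6 are its two methylene positions, each carrying two hydrogens: H3 and one unnamed hydrogen on C3, H6 and one unnamed hydrogen on C6. Between these two carbons lie C2 and C11 on one side of the ring, C9 and C1 on the other. Each of those pairs is joined by one of the two double bonds, C2-C11 and C9-C1. C2 carries the isopropyl group, C11 carries the methyl group, and C9 and C1 carry one hydrogen each.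

Four ring bonds are drawn single in the reactant: C3-C2, C3-C1, C11-C6 and C6-C9. Each of them gains double-bond character. C2-C11 and C9-C1 are no longer localised double bonds in the product.

What is new on the right is the benzene ring, in which C3 and C6 now bear one hydrogen each, and the dihydrogen molecule made of H3 and H6.

B3LYP-D3(BJ)/def2-SVP, gas phase, for energies, geometries and harmonic frequencies alike; in this class one molecule passes through the saddle point, and both barriers count from the reactant at its lowest located minimum.

Zero-point energy is what a molecule's vibrations keep at absolute zero; a barrier takes in its change from starting point to saddle point.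

In electronic energy 44.8 kcal/mol, with zero-point energy 40.2 kcal/mol: this reaction's correction comes to -4.6 kcal/mol.

Over 74 counted reactions of the class: a median of -4.6 kcal/mol, -5.0 kcal/mol to -4.4 kcal/mol for four in five.

Taking 4.6 kcal/mol off the electronic barrier of each of these reactions gave the one with zero-point energy to within 0.4 kcal/mol in at least four cases in five: the margin to keep.

Here: 44.8 kcal/mol less 4.6 kcal/mol leaves 40.2 kcal/mol, against 40.2 kcal/mol computed: 0.0 kcal/mol apart, inside the margin.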